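In `COC(=O)[C:2]#[N+:1][S-:5].C[C:4]1=[CH:3]CCC1=O>>COC(=O)[C:2]1=[N:1][S:5][C@H:3]2CCC(=O)[C@@:4]12C`, the methyl ester group sits on C2, which is joined to N1, and N1 is joined to the terminal S5; N1 bears the formal positive charge and S5 the formal negative one. In the ring partner, C4 carries a methyl group and is bonded to the ketone carbonyl carbon, whereas C3 carries one hydrogen and is bonded to a methylene group of the ring. As drawn, from left to right, this step is a 1,3-dipolar cycloaddition of a nitrile sulfide to an alkene. C2-C4 and S5-C3 are the new bonds, C4-C3 drops to a single bond, and C2-N1 goes from the triple bond as drawn to a double bond.

From these structures the forecaster reasoned that the ester would make C2 the electrophilic end of the dipole and that S5 would be the nucleophilic one. It reasoned that C3, the beta carbon of the enone, should be electrophilic and that C4 should be the electron-richer site. The forecaster judged that these polarities would match in the pairing of S5 with C3 and C2 with C4. Two electron-poor partners should give only a moderate orbital match, and the new quaternary centre at C4 should push the barrier up. The forecaster thought the nitrile sulfide a high-energy, weakly bound dipole that should react readily all the same. For the reaction energy, it reasoned that exchanging the alkene double bond and one component of the nitrile bond for two new single bonds should be strongly downhill. The forecaster expected that a weak carbon-sulfur bond, the lost enone conjugation and the new fused ring should temper that release.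

The energies that settle these questions share one convention: unless something else is named, an energy here is an electronic energy at ωB97M-V/def2-TZVP on geometries from B3LYP-D3(BJ)/def2-SVP in the gas phase, and a barrier is counted from the separated molecules. The calculation places the saddle point at a 5.6 kcal/mol barrier in electronic energy above the separated molecules at ωB97M-V/def2-TZVP//B3LYP-D3(BJ)/def2-SVP in the gas phase. On the height of this barrier, the blind forecast of 16.0 kcal/mol for the barrier in electronic energy above the separated molecules at ωB97M-V/def2-TZVP//B3LYP-D3(BJ)/def2-SVP in the gas phase was 10.4 kcal/mol too high. Zero-point energy enters next, with a 6.6 kcal/mol barrier in electronic energy with zero-point energy above the separated molecules at ωB97M-V/def2-TZVP//B3LYP-D3(BJ)/def2-SVP in the gas phase. Enthalpy brings a 6.1 kcal/mol barrier in enthalpy above the separated molecules at ωB97M-V/def2-TZVP//B3LYP-D3(BJ)/def2-SVP in the gas phase. The free energy comes in two treatments, a 20.4 kcal/mol barrier in free energy (harmonic, 1 atm) above the separated molecules at ωB97M-V/def2-TZVP//B3LYP-D3(BJ)/def2-SVP in the gas phase and a 20.8 kcal/mol barrier in free energy (low modes after Grimme, 1 atm) above the separated molecules at ωB97M-V/def2-TZVP//B3LYP-D3(BJ)/def2-SVP in the gas phase. The standard state of a free energy for dissolved molecules is a fixed concentration of each species, unit molarity, where that of a gas is a fixed pressure. On the molar scale the same two treatments give an 18.5 kcal/mol barrier in free energy (harmonic, 1 M) above the separated molecules at ωB97M-V/def2-TZVP//B3LYP-D3(BJ)/def2-SVP in the gas phase and an 18.9 kcal/mol barrier in free energy (low modes after Grimme, 1 M) above the separated molecules at ωB97M-V/def2-TZVP//B3LYP-D3(BJ)/def2-SVP in the gas phase.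

All of these count from the separated molecules. The complex of the two partners is the other zero, and from that minimum the calculation finds a 15.0 kcal/mol barrier in electronic energy above the complex of the two partners at ωB97M-V/def2-TZVP//B3LYP-D3(BJ)/def2-SVP in the gas phase. The same zero carries a 17.8 kcal/mol barrier in free energy (harmonic, 1 M) above the complex of the two partners at ωB97M-V/def2-TZVP//B3LYP-D3(BJ)/def2-SVP in the gas phase.

The step leads to a -50.0 kcal/mol reaction energy in electronic energy between the separate, relaxed molecules of the two sides at ωB97M-V/def2-TZVP//B3LYP-D3(BJ)/def2-SVP in the gas phase. The blind forecast of -38.0 kcal/mol for the reaction energy in electronic energy between the separate, relaxed molecules of the two sides at ωB97M-V/def2-TZVP//B3LYP-D3(BJ)/def2-SVP in the gas phase was 12.0 kcal/mol too high. The path itself spans a -39.1 kcal/mol reaction energy in electronic energy between the minima at the two ends of the path at ωB97M-V/def2-TZVP//B3LYP-D3(BJ)/def2-SVP in the gas phase.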